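Notes for later, on one hydrogen shift. Start with the groups at the reacting atoms, read off the drawn reaction: `C[C@@H:5](c1ccccn1)/[CH:8]=[CH:6]\[CH:9]=[CH2:3]>>C/[C:5](c1ccccn1)=[CH:8]\[CH:6]=[CH:9]/[CH3:3]`.

As drawn, from left to right, this step is a [1,5]-sigmatropic hydrogen shift.

C5 is the saturated carbon, and it carries four different things: H5, a methyl group, a pyridine ring bonded through the ring carbon next to the nitrogen, and the open chain at C8. That makes C5 a stereocentre in the reactant. The methyl group and the pyridine ring carry no labels of their own beyond their attachment to C5. The chain runs C5, C8, C6, C9, C3: a diene with its two double bonds at C8-C6 and C9-C3, joined by the single bond C6-C9. C8, C6 and C9 each hold one hydrogen, and C3 is a bare methylene end. The C8-C6 double bond is drawn cis, with C5 and C9 on the same side. The molecule is neutral.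

H5 starts on C5 and ends on C3, the other end of the chain: H5-C5 breaks and H5-C3 forms. Along the chain, C5-C8 rises to a double bond, C8-C6 drops to a single bond, C6-C9 rises to a double bond, and C9-C3 drops to a single bond. No ring forms or opens in the drawn molecules.

The product, `[CH3:3]/[CH:9]=[CH:6]\[CH:8]=[C:5](/C)c1ccccn1`, has a new diene standing directly on the pyridine ring: C5 now bears the methyl group and the ring and holds no hydrogen, so the stereocentre is gone, and C3 is a new methyl group that holds the former H5. The new C6-C9 double bond is drawn cis, with C8 and C3 on the same side.

Geometries from B3LYP-D3(BJ)/def2-SVP; on them electronic energies in the gas phase, barriers from the reactant at its lowest located minimum. 32.8 kcal/mol at B3LYP-D3(BJ)/def2-SVP, 37.4 kcal/mol at ωB97M-V/def2-TZVP: this step's barrier moves by +4.6 kcal/mol between the two. Over 502 steps of the class, computed alike, that change has a median of +3.3 kcal/mol; its middle eight tenths run from +0.8 kcal/mol to +4.5 kcal/mol: this step lies over the upper end of that span. For a next step of this class computed alike: add the class's median to the barrier at B3LYP-D3(BJ)/def2-SVP and allow for 2.5 kcal/mol: so near the sum came to the barrier at ωB97M-V/def2-TZVP in eight of ten or more of these steps. Tried on this step: 36.1 kcal/mol expected, 37.4 kcal/mol found at ωB97M-V/def2-TZVP: off by 1.3 kcal/mol, inside the allowance.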